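Look at what is drawn, class: `CS[C:6](=[S:5])[O:3][C@H:8](C)[CH2:2]CC=O>>CS[C:6]([SH:5])=[O:3].C/[CH:8]=[CH:2]/CC=O`. Start on the left side. C6 carries the doubly bonded S5, a methylthio group and O3. O3 is bonded to C8, which bears a methyl group and sits next to C2. C2 holds H2 and a two-carbon chain ending in an aldehyde.

What has to change? H2-S5 forms, H2-C2 breaks and C8-O3 breaks. C2-C8 rises to a double bond, O3-C6 rises to a double bond and C6-S5 drops to a single bond. At the transition state, S5, C6, O3, C8, C2 and H2 form a ring of six atoms. As drawn, from left to right, this step is a Chugaev elimination.

How high should the barrier be, judged from the structures alone? The forecaster reasoned that the methyl group on C8 would stabilise partial positive character there and lower the barrier. It reasoned that H2 would get no extra acidification and that the remote aldehyde would stay out of the step. Breaking the carbon-oxygen and carbon-hydrogen bonds should cost energy, and the change from thiocarbonyl to carbonyl should pay part of that back. And the overall energy? The weak thiocarbonyl turning into a carbonyl and the new internal alkene should help, while the lost carbon-oxygen and carbon-hydrogen bonds should offset them. The forecaster concluded that the step would be mildly exothermic in electronic energy.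

Now open the calculation, and fix the terms. Unless something else is named, barriers are counted from the reactant at its lowest located minimum and given in electronic energy, in the gas phase, at ωB97M-V/def2-TZVP//B3LYP-D3(BJ)/def2-SVP. On that count, the saddle point stands at a barrier that comes to 43.7 kcal/mol in electronic energy above the reactant at its lowest located minimum at ωB97M-V/def2-TZVP//B3LYP-D3(BJ)/def2-SVP in the gas phase. The blind forecast of 33.0 kcal/mol for the barrier in electronic energy above the reactant at its lowest located minimum at ωB97M-V/def2-TZVP//B3LYP-D3(BJ)/def2-SVP in the gas phase came out 10.7 kcal/mol too low.

What if you start the count where the path itself starts? Then you get a barrier that comes to 39.4 kcal/mol in electronic energy above the minimum at the reactant end of the path at ωB97M-V/def2-TZVP//B3LYP-D3(BJ)/def2-SVP in the gas phase.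

Next, keep the structures and change only the method. The barrier in electronic energy above the reactant at its lowest located minimum in the gas phase, always with the saddle point and the minima on both sides as optimised at B3LYP-D3(BJ)/def2-SVP, comes to 38.8 kcal/mol at B3LYP-D3(BJ)/def2-SVP, 38.7 kcal/mol at B3LYP/6-31G(d), 38.9 kcal/mol at B3LYP-D3(BJ)/6-31G(d), 36.0 kcal/mol at B3LYP-D3(BJ)/def2-TZVP and 43.7 kcal/mol at ωB97M-V/def2-TZVP. Now take the shifts one at a time. In electronic energy in the gas phase, the change from B3LYP-D3(BJ)/def2-SVP to B3LYP/6-31G(d)//B3LYP-D3(BJ)/def2-SVP moves the barrier, counted from the reactant at its lowest located minimum, by 0.1 kcal/mol: the two values count as about the same. The second case runs the same way: in electronic energy in the gas phase, the change from B3LYP-D3(BJ)/def2-SVP to B3LYP-D3(BJ)/6-31G(d)//B3LYP-D3(BJ)/def2-SVP moves the barrier, counted from the reactant at its lowest located minimum, by 0.1 kcal/mol: the two values count as about the same. And the third? In electronic energy in the gas phase, the change from B3LYP-D3(BJ)/def2-SVP to B3LYP-D3(BJ)/def2-TZVP//B3LYP-D3(BJ)/def2-SVP lowers the barrier, counted from the reactant at its lowest located minimum, by 2.8 kcal/mol.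

Where does the step lead? The path ends with a reaction energy that comes to 7.8 kcal/mol in electronic energy between the minima at the two ends of the path at ωB97M-V/def2-TZVP//B3LYP-D3(BJ)/def2-SVP in the gas phase. You can also read a reaction energy that comes to 8.9 kcal/mol in electronic energy between the minima at the two ends of the path at B3LYP-D3(BJ)/def2-SVP in the gas phase. Last comes a reaction energy that comes to 15.4 kcal/mol in electronic energy between the separate, relaxed molecules of the two sides at ωB97M-V/def2-TZVP//B3LYP-D3(BJ)/def2-SVP in the gas phase. The blind forecast of -5.0 kcal/mol for the reaction energy in electronic energy between the separate, relaxed molecules of the two sides at ωB97M-V/def2-TZVP//B3LYP-D3(BJ)/def2-SVP in the gas phase came out 20.4 kcal/mol too low.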